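One bond has to be made and none has to be broken in `CC(C)(C)[C:4]([CH+]/[CH:2]=[CH:9]/F)=[CH2:1]>>CC(C)(C)[C+:4]1C=[CH:2][C@H:9](F)[CH2:1]1`. C1-C9 forms. C1-C4 drops to a single bond, and C2-C9 drops to a single bond as well, while the bond between C2 and the unlabelled carbon next to it rises to a double bond. The formal positive charge stands on the unlabelled carbon between C4 and C2 in the reactant and on C4, the carbon with the tert-butyl group, in the product. The fluorine stays on C9, which becomes a stereocentre. The product as drawn holds a five-membered ring.

As drawn, from left to right, this step is a 4 pi electrocyclic ring closure of a pentadienyl cation.

What does that closure cost? And once a number stands for the cost, what does "the barrier" mean: from which minimum is it counted, at which level, in which surroundings? The one saddle point of this step can be quoted as several numbers, and each paragraph below takes up one question about them.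

How high is the saddle point, then? Energies are given in electronic energy at ωB97M-V/def2-TZVP//B3LYP-D3(BJ)/def2-SVP in the gas phase, unless something else is named, and a barrier is counted from the reactant at its lowest located minimum. For this closure the calculation finds a 5.4 kcal/mol barrier in electronic energy above the reactant at its lowest located minimum at ωB97M-V/def2-TZVP//B3LYP-D3(BJ)/def2-SVP in the gas phase.

From where else can the count begin? The path itself ends, on the reactant side, in a minimum, and that minimum serves as a starting point of its own. Counted from there, the same saddle point gives a 2.8 kcal/mol barrier in electronic energy above the minimum at the reactant end of the path at ωB97M-V/def2-TZVP//B3LYP-D3(BJ)/def2-SVP in the gas phase.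

What happens when the structures stay and the method for the energy changes? Keeping the structures of the saddle point and of the minima on both sides as B3LYP-D3(BJ)/def2-SVP gave them, the barrier in electronic energy above the reactant at its lowest located minimum in the gas phase is 7.7 kcal/mol at B3LYP-D3(BJ)/def2-SVP, 7.0 kcal/mol at B3LYP-D3(BJ)/6-31G(d), 5.9 kcal/mol at PBE0-D3(BJ)/def2-SVP, 6.4 kcal/mol at ωB97X-D/6-311+G(d,p) and 5.4 kcal/mol at ωB97M-V/def2-TZVP. Each of these can be set against the level that supplied the geometries. To begin, in electronic energy in the gas phase, the change from B3LYP-D3(BJ)/def2-SVP to B3LYP-D3(BJ)/6-31G(d)//B3LYP-D3(BJ)/def2-SVP moves the barrier, counted from the reactant at its lowest located minimum, by 0.7 kcal/mol, which counts as about the same. Next, in electronic energy in the gas phase, the change from B3LYP-D3(BJ)/def2-SVP to PBE0-D3(BJ)/def2-SVP//B3LYP-D3(BJ)/def2-SVP lowers the barrier, counted from the reactant at its lowest located minimum, by 1.8 kcal/mol. Then, in electronic energy in the gas phase, the change from B3LYP-D3(BJ)/def2-SVP to ωB97X-D/6-311+G(d,p)//B3LYP-D3(BJ)/def2-SVP lowers the barrier, counted from the reactant at its lowest located minimum, by 1.3 kcal/mol.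

What does a surrounding continuum do to the barrier? Going from the gas phase to a conductor-like polarizable continuum model of acetonitrile at B3LYP-D3(BJ)/def2-SVP, in electronic energy, moves the barrier, counted from the reactant at its lowest located minimum, by 0.1 kcal/mol, which counts as about the same. Changing the model for that solvent, going from the gas phase to the SMD (solvation model based on density) continuum model of acetonitrile at B3LYP-D3(BJ)/def2-SVP, in electronic energy, moves the barrier, counted from the reactant at its lowest located minimum, by 0.6 kcal/mol, which counts as about the same. Turning to the other solvent, going from the gas phase to a conductor-like polarizable continuum model of toluene at B3LYP-D3(BJ)/def2-SVP, in electronic energy, moves the barrier, counted from the reactant at its lowest located minimum, by 0.1 kcal/mol, which counts as about the same. With its second model, going from the gas phase to the SMD (solvation model based on density) continuum model of toluene at B3LYP-D3(BJ)/def2-SVP, in electronic energy, moves the barrier, counted from the reactant at its lowest located minimum, by 0.8 kcal/mol, which counts as about the same.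

Where does the step lead? The closure has a -20.0 kcal/mol reaction energy in electronic energy between the minima at the two ends of the path at B3LYP-D3(BJ)/def2-SVP in the gas phase. The closure also shows a -24.8 kcal/mol reaction energy in electronic energy between the minima at the two ends of the path at ωB97M-V/def2-TZVP//B3LYP-D3(BJ)/def2-SVP in the gas phase.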